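The alkyne `[CH:2]#[C:4]C(OC)OC` carries a dimethyl acetal on C4, and C2 at its other end bears a hydrogen. In the other molecule, `[CH:3]#[N+:1][NH-:6]`, a hydrogen sits on C3 and another on N6, with N1 between them. The reaction as drawn is `[CH:3]#[N+:1][NH-:6].COC(OC)[C:4]#[CH:2]>>COC(OC)[c:4]1[nH:6][n:1][cH:3][cH:2]1`.

As drawn, from left to right, this step is a 1,3-dipolar cycloaddition of a nitrile imine to an alkyne.

Which bonds are new? Two bonds form, C3-C2 and N6-C4. The product holds a five-membered ring. The acetal stays on C4, which is now joined to N6.

What barrier would one expect from these structures? The forecaster reasoned that this parent dipole was very reactive toward a simple alkyne. It expected a narrow frontier gap between the two. It expected the linear frame of the dipole to bend easily, at a small distortion cost.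

And what reaction energy would one expect? The forecaster reasoned that two new sigma bonds should replace one pi bond of the alkyne and one of the dipole. It expected the product ring to gain full aromatic stabilization. It judged the dipole to be a high-energy species.

How high is the barrier, then? What follows is electronic energy at ωB97M-V/def2-TZVP on geometries from B3LYP-D3(BJ)/def2-SVP in the gas phase, with each barrier counted from the separated molecules, wherever nothing else is named. The calculation gives a barrier of 6.4 kcal/mol in electronic energy above the separated molecules at ωB97M-V/def2-TZVP//B3LYP-D3(BJ)/def2-SVP in the gas phase. The blind forecast of 9.0 kcal/mol for the barrier in electronic energy above the separated molecules at ωB97M-V/def2-TZVP//B3LYP-D3(BJ)/def2-SVP in the gas phase was 2.6 kcal/mol too high.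

What becomes of that number in other kinds of energy? Zero-point energy brings a barrier of 7.6 kcal/mol in electronic energy with zero-point energy above the separated molecules at ωB97M-V/def2-TZVP//B3LYP-D3(BJ)/def2-SVP in the gas phase. The enthalpy of activation is the difference in heat content between the saddle point and the separated molecules, with zero-point and thermal energy included. Next stands a barrier of 7.0 kcal/mol in enthalpy above the separated molecules at ωB97M-V/def2-TZVP//B3LYP-D3(BJ)/def2-SVP in the gas phase. Free energy in the harmonic treatment comes to a barrier of 19.1 kcal/mol in free energy (harmonic, 1 atm) above the separated molecules at ωB97M-V/def2-TZVP//B3LYP-D3(BJ)/def2-SVP in the gas phase. Treating the low modes after Grimme yields a barrier of 19.5 kcal/mol in free energy (low modes after Grimme, 1 atm) above the separated molecules at ωB97M-V/def2-TZVP//B3LYP-D3(BJ)/def2-SVP in the gas phase. A change of standard state then leads to a barrier of 17.2 kcal/mol in free energy (harmonic, 1 M) above the separated molecules at ωB97M-V/def2-TZVP//B3LYP-D3(BJ)/def2-SVP in the gas phase. The same standard state with the Grimme treatment has a barrier of 17.6 kcal/mol in free energy (low modes after Grimme, 1 M) above the separated molecules at ωB97M-V/def2-TZVP//B3LYP-D3(BJ)/def2-SVP in the gas phase.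

What do other levels say on the same structures? On the geometries optimised at B3LYP-D3(BJ)/def2-SVP, the saddle point's and those of the minima on both sides, the barrier in electronic energy above the separated molecules in the gas phase comes to 3.1 kcal/mol at B3LYP-D3(BJ)/def2-SVP, 7.4 kcal/mol at B3LYP/6-31G(d), 2.0 kcal/mol at B3LYP-D3(BJ)/6-31G(d), 6.0 kcal/mol at B3LYP-D3(BJ)/def2-TZVP and 6.4 kcal/mol at ωB97M-V/def2-TZVP. Two of these levels can be held against the level of the geometries. With B3LYP-D3(BJ)/def2-SVP as the reference, B3LYP/6-31G(d)//B3LYP-D3(BJ)/def2-SVP gives a barrier, counted from the separated molecules, that is 4.3 kcal/mol higher, in electronic energy in the gas phase. Likewise, with B3LYP-D3(BJ)/def2-SVP as the reference, B3LYP-D3(BJ)/def2-TZVP//B3LYP-D3(BJ)/def2-SVP gives a barrier, counted from the separated molecules, that is 2.9 kcal/mol higher, in electronic energy in the gas phase.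

Where does the step lead? The path has a reaction energy that comes to -110.2 kcal/mol in electronic energy between the minima at the two ends of the path at ωB97M-V/def2-TZVP//B3LYP-D3(BJ)/def2-SVP in the gas phase. Its smaller basis set has a reaction energy that comes to -106.4 kcal/mol in electronic energy between the minima at the two ends of the path at B3LYP-D3(BJ)/def2-SVP in the gas phase. The separate molecules have a reaction energy that comes to -115.4 kcal/mol in electronic energy between the separate, relaxed molecules of the two sides at ωB97M-V/def2-TZVP//B3LYP-D3(BJ)/def2-SVP in the gas phase. The blind forecast of -88.0 kcal/mol for the reaction energy in electronic energy between the separate, relaxed molecules of the two sides at ωB97M-V/def2-TZVP//B3LYP-D3(BJ)/def2-SVP in the gas phase was 27.4 kcal/mol too high.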